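Here is the step as drawn, and I want you to start with the groups on its reacting atoms: `C/[N:7]=[N+:9](\C)[N-:1]C(=O)C(F)(F)F.C[Se][CH:3]=[CH2:6]>>C[Se][C@H:3]1[N:7](C)[N:9](C)[N:1](C(=O)C(F)(F)F)[CH2:6]1`. The step drawn here, read from left to right, is a 1,3-dipolar cycloaddition of an azimine to an alkene.

What does the azimine `C/[N:7]=[N+:9](\C)[N-:1]C(=O)C(F)(F)F` carry? Its chain runs through three nitrogens: N7, N9 and N1. N7 stands at one end and bears a methyl group. It is joined by a double bond to N9, the middle nitrogen, which bears a second methyl group and a positive formal charge. N1 stands at the other end, carries the negative formal charge and is bonded to a carbonyl carbon, and that carbonyl carbon bears a trifluoromethyl group. So you have two different ends: a methyl group on N7 and an acyl group on N1.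

Now the alkene `[CH2:6]=[CH:3][Se]C`. Which atoms react there? C3 and C6, the two carbons of the double bond. C3 bears one hydrogen and a selenium atom, and that selenium carries a methyl group. C6 is a methylene end with two hydrogens.

Which bonds change, then? Two bonds form. N7-C3 joins the nitrogen end bearing the methyl group to the carbon bearing selenium, and N1-C6 joins the acylated nitrogen end to the methylene carbon. N7-N9 drops to a single bond. C3-C6 drops to a single bond as well.

What is new in the product `C[Se][C@@H:3]1[CH2:6][N:1](C(=O)C(F)(F)F)[N:9](C)[N:7]1C`? A saturated five-membered ring of C3, N7, N9, N1 and C6, with its three nitrogens in a row. N9 and N1 carry no formal charge in it, C6 is a ring methylene bonded to N1, and C3 bears N7 beside its selenium group.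

The geometries come from B3LYP-D3(BJ)/def2-SVP; the barriers, electronic energies in the gas phase, count from the separated molecules. The path computed for this step runs through the endo saddle point. At B3LYP/def2-SVP this step's barrier is 15.7 kcal/mol, at B3LYP-D3(BJ)/def2-SVP 4.6 kcal/mol: a move by -11.1 kcal/mol. That move has a median of -10.3 kcal/mol in its class (154 steps computed alike) and runs from -11.6 kcal/mol to -8.5 kcal/mol in eight of ten: this step lies inside that span. What to allow for on a next step of this class computed alike: 1.8 kcal/mol around the barrier at B3LYP/def2-SVP with the class's median added, as in eight of ten or more of these steps. For this step the sum is 5.4 kcal/mol and the barrier at B3LYP-D3(BJ)/def2-SVP 4.6 kcal/mol: 0.8 kcal/mol apart, within the allowance. On the same geometries the more reliable ωB97M-V/def2-TZVP gives this step a barrier of 13.8 kcal/mol.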